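Student: When people quote "the barrier" for this step, which number do they mean?

Tutor: Start with the structures. One saddle point can be quoted as several numbers, all of them correct. The reaction as drawn is `Cl[C:6]#[N+:3][N-:7]c1ccccc1.CO[C:1]#[CH:4]>>CO[c:1]1[n:7](-c2ccccc2)[n:3][c:6](Cl)[cH:4]1`. In `Cl[C:6]#[N+:3][N-:7]c1ccccc1`, C6 carries a chlorine and stands in a triple bond to N3, which bears the formal positive charge. N7 bears the formal negative charge and the phenyl ring. In `[CH:4]#[C:1]OC`, C1 carries the methoxy group and C4 carries a hydrogen. The new bonds C6-C4 and N7-C1 join the two molecules. The product `CO[c:1]1[cH:4][c:6](Cl)[n:3][n:7]1-c1ccccc1` holds a ring of five atoms, with the phenyl ring on N7, the chlorine on C6 and the methoxy group on C1. The step drawn here, read from left to right, is a 1,3-dipolar cycloaddition of a nitrile imine to an alkyne.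

What is open, then? How high does the path climb from the two separated molecules to the saddle point? And how far does that height move when one kind of energy replaces another?

Before any energy, we need a convention: here the level is ωB97M-V/def2-TZVP//B3LYP-D3(BJ)/def2-SVP in the gas phase, energies are told in electronic energy and a barrier is measured from the separated molecules, save where something else is named. Start from the bare electronic energy: the step has a barrier of 5.1 kcal/mol in electronic energy above the separated molecules at ωB97M-V/def2-TZVP//B3LYP-D3(BJ)/def2-SVP in the gas phase. Next in the ladder of corrections comes a barrier of 5.5 kcal/mol in electronic energy with zero-point energy above the separated molecules at ωB97M-V/def2-TZVP//B3LYP-D3(BJ)/def2-SVP in the gas phase. At B3LYP-D3(BJ)/def2-SVP in the gas phase, electronic energy with zero-point energy in place of electronic energy moves the barrier, counted from the separated molecules, by 0.4 kcal/mol: the two values count as about the same. The next kind of energy on the ladder gives a barrier of 5.4 kcal/mol in enthalpy above the separated molecules at ωB97M-V/def2-TZVP//B3LYP-D3(BJ)/def2-SVP in the gas phase. At B3LYP-D3(BJ)/def2-SVP in the gas phase, enthalpy in place of electronic energy moves the barrier, counted from the separated molecules, by 0.3 kcal/mol: the two values count as about the same.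

Free energy is the next kind. Its activation value is the gap between the saddle point and the starting molecules with all thermal terms counted in, and it is the term that enters the rate constant. Its first form gives a barrier of 17.0 kcal/mol in free energy (harmonic, 1 atm) above the separated molecules at ωB97M-V/def2-TZVP//B3LYP-D3(BJ)/def2-SVP in the gas phase. At B3LYP-D3(BJ)/def2-SVP in the gas phase, free energy (harmonic, 1 atm) in place of electronic energy raises the barrier, counted from the separated molecules, by 11.9 kcal/mol.

Two choices remain on this rung. Changing the low-mode treatment leaves the step with a barrier of 18.1 kcal/mol in free energy (low modes after Grimme, 1 atm) above the separated molecules at ωB97M-V/def2-TZVP//B3LYP-D3(BJ)/def2-SVP in the gas phase. Changing the standard state gives a barrier of 15.1 kcal/mol in free energy (harmonic, 1 M) above the separated molecules at ωB97M-V/def2-TZVP//B3LYP-D3(BJ)/def2-SVP in the gas phase. Making both changes gives a barrier of 16.2 kcal/mol in free energy (low modes after Grimme, 1 M) above the separated molecules at ωB97M-V/def2-TZVP//B3LYP-D3(BJ)/def2-SVP in the gas phase.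

Now to where the step leads. The step shows a reaction energy of -114.3 kcal/mol in electronic energy between the minima at the two ends of the path at B3LYP-D3(BJ)/def2-SVP in the gas phase. It also shows a reaction energy of -119.8 kcal/mol in electronic energy between the minima at the two ends of the path at ωB97M-V/def2-TZVP//B3LYP-D3(BJ)/def2-SVP in the gas phase.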